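`C=[CH2:2].NO[C:5](N)=[O:3]`

Let us begin with the ring at the saddle point: four reacting atoms, C2, H2, O3 and C5, and every bond that changes in this step runs between neighbours in that ring. Now we put the partners on the board. On the left stands `C=[CH2:2]`, two carbons joined by a double bond. On the right stands `NO[C:5](N)=[O:3]`, whose carbon C5 carries the doubly bonded oxygen O3, an amino group and an aminooxy group. We read the changes off the drawings. C2-H2 breaks, O3-H2 forms, C5-C2 forms, and C5-O3 drops to a single bond. All of this happens in the same step. The product is `C=[CH:2][C:5](N)([OH:3])ON`, and C5 now bears a vinyl group, the hydroxyl group of O3, the amino group and the aminooxy group.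

We have two questions to put to this step. How high does the saddle point stand above the separated molecules? And how far does that number differ from level to level?

The saddle point and the minima on both sides were optimised at B3LYP-D3(BJ)/def2-SVP in the gas phase, and every other level here is a single point on those geometries. Energies are given in electronic energy at B3LYP-D3(BJ)/def2-SVP in the gas phase, unless something else is named, and a barrier is counted from the separated molecules. For the step on our board, the calculation finds a barrier of 70.5 kcal/mol in electronic energy above the separated molecules at B3LYP-D3(BJ)/def2-SVP in the gas phase.

Let us keep those geometries and write the next level beside it, B3LYP/def2-SVP. This single point gives a barrier of 75.4 kcal/mol in electronic energy above the separated molecules at B3LYP/def2-SVP//B3LYP-D3(BJ)/def2-SVP in the gas phase. We note the shift next to it: in electronic energy in the gas phase, the change from B3LYP-D3(BJ)/def2-SVP to B3LYP/def2-SVP//B3LYP-D3(BJ)/def2-SVP raises the barrier, counted from the separated molecules, by 4.9 kcal/mol.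

What does M06-2X/def2-TZVP make of this saddle point? Our third entry on the board is a barrier of 74.6 kcal/mol in electronic energy above the separated molecules at M06-2X/def2-TZVP//B3LYP-D3(BJ)/def2-SVP in the gas phase. Again we write down the shift: in electronic energy in the gas phase, the change from B3LYP-D3(BJ)/def2-SVP to M06-2X/def2-TZVP//B3LYP-D3(BJ)/def2-SVP raises the barrier, counted from the separated molecules, by 4.1 kcal/mol.

One level remains, ωB97M-V/def2-TZVP, and what does it say of these four atoms in their ring? Here we have a barrier of 74.3 kcal/mol in electronic energy above the separated molecules at ωB97M-V/def2-TZVP//B3LYP-D3(BJ)/def2-SVP in the gas phase. The shift goes at the end of our column: in electronic energy in the gas phase, the change from B3LYP-D3(BJ)/def2-SVP to ωB97M-V/def2-TZVP//B3LYP-D3(BJ)/def2-SVP raises the barrier, counted from the separated molecules, by 3.8 kcal/mol.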